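I begin with what the forecaster could see. It could see two structures and the list of bonds that change. It could see no calculated number. I write the step out as it saw it: `c1c(ccc2[nH]c(C(N3CC(N([C@H](C3)C[N:6]3C[C@H]4[C@@H](C3)CCCC4)Cc3ccccc3)=O)=O)cc21)OC.[CH2:4](C=C)[Br:5]>>C=C[CH2:4][N@@+:6]1(C[C@H]2CN(C(=O)c3cc4cc(OC)ccc4[nH]3)CC(=O)N2Cc2ccccc2)C[C@H]2CCCC[C@H]2C1.[Br-:5]`

What happens here is a halide displacement at carbon by a tertiary amine.

I read the drawing. N6 is a ring nitrogen bonded to three carbons. C4 is the methylene carbon of the allyl bromide. It carries Br5 and stands next to the vinyl group. N6-C4 forms. C4-Br5 breaks.

Now the forecast. The forecaster reasoned that two neutral partners would become a separated charge pair. It expected nothing outside the molecule to stabilize that charge. It expected a late transition state with the carbon-bromine bond well stretched. Bromide should be a good leaving group. A trialkyl amine should be a strong nucleophile. The vinyl group should stabilize C4 through overlap of its pi system. The forecaster thought these features would lower the barrier. The forecaster reasoned that a branched substituent and a fused ring would keep N6 from a very close approach to C4. C4 itself should be open to attack, so that penalty should stay moderate. It expected N6-C4 to remain somewhat long for a late transition state. The forecaster concluded with one figure for the barrier and one length for each of the two bonds.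

Now the calculation. Behind energies and coordinates stands a neural network potential named OrbMol v2. The zero is the two partners' complex, with gas-phase electronic energy, save where noted.

How high is the step? The calculation shows a barrier of 27.0 kcal/mol. The blind guess of 16.0 kcal/mol for the barrier proved 11.0 kcal/mol too low. The path was traced from a single starting conformer.

I turn to the geometry. GFN2-xTB supplied charges and Wiberg bond orders.

I take the new bond. On the product side I read N6-C4 measuring 1.52 Å in the path's last minimum. The saddle point has N6-C4 of length 2.05 Å in the transition structure and a bond order of 0.30 for N6-C4. The forecast of 2.08 Å for N6-C4 ended up 0.03 Å too long.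

Next comes the bond to bromine. On the reactant side I read C4-Br5 measuring 1.96 Å at the start of the path. The optimised saddle point has a C4-Br5 separation of 2.50 Å at the saddle and a bond order of 0.50 for C4-Br5. For this bond, the forecast of 2.50 Å for C4-Br5 turned out right to the printed digit. The potential aims to copy ωB97M-V in def2-TZVPD.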